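`N#Cc1ccc([N:5]=[N+:6]=[N-:2])cc1.C[C:9]#[C:1]c1ccoc1`

Start with what sits where. The azide carries a benzene ring on N5, and that ring has a cyano group at the position opposite the azide. N6 is the central nitrogen, and N2 is the bare end of the chain. The alkyne has a methyl group on C9 and, on C1, a furan ring joined through a ring carbon that is not bonded to the oxygen. Neither alkyne carbon carries a hydrogen.

Drawn out in full, the reaction is `N#Cc1ccc([N:5]=[N+:6]=[N-:2])cc1.C[C:9]#[C:1]c1ccoc1>>C[c:9]1[n:2][n:6][n:5](-c2ccc(C#N)cc2)[c:1]1-c1ccoc1`. N5-C1 and N2-C9 are the new bonds. The methyl group ends up on the ring carbon beside N2, and the furan ring on the ring carbon beside N5. The drawn product holds a five-membered ring of three nitrogens and two carbons.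

The step drawn here, read from left to right, is a 1,3-dipolar cycloaddition of an azide to an alkyne.

Anyone planning this reaction wants one number for the climb to the saddle point. How high is that climb? And does the number stay put when the kind of energy or the method changes?

The level is ωB97M-V/def2-TZVP//B3LYP-D3(BJ)/def2-SVP in the gas phase, the energies are given in electronic energy and a barrier is counted from the separated molecules, unless something else is named. For this pair of molecules, the calculation finds a barrier of 19.3 kcal/mol at ωB97M-V/def2-TZVP//B3LYP-D3(BJ)/def2-SVP in the gas phase, in electronic energy, above the separated molecules.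

Now take the same saddle point through the kinds of energy, one at a time. Next comes a barrier of 19.9 kcal/mol at ωB97M-V/def2-TZVP//B3LYP-D3(BJ)/def2-SVP in the gas phase, in electronic energy with zero-point energy, above the separated molecules. Then comes a barrier of 19.6 kcal/mol at ωB97M-V/def2-TZVP//B3LYP-D3(BJ)/def2-SVP in the gas phase, in enthalpy, above the separated molecules. Free energy is the following entry, and the calculation has a barrier of 33.3 kcal/mol at ωB97M-V/def2-TZVP//B3LYP-D3(BJ)/def2-SVP in the gas phase, in free energy (harmonic, 1 atm), above the separated molecules. Handling the low modes another way gives a barrier of 34.2 kcal/mol at ωB97M-V/def2-TZVP//B3LYP-D3(BJ)/def2-SVP in the gas phase, in free energy (low modes after Grimme, 1 atm), above the separated molecules.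

The standard state of a free energy for dissolved molecules is the agreed reference concentration at which every species is taken to be present, just as a gas is referred to an agreed pressure.

On that concentration footing, the harmonic route gives a barrier of 31.4 kcal/mol at ωB97M-V/def2-TZVP//B3LYP-D3(BJ)/def2-SVP in the gas phase, in free energy (harmonic, 1 M), above the separated molecules. The low-mode route gives a barrier of 32.3 kcal/mol at ωB97M-V/def2-TZVP//B3LYP-D3(BJ)/def2-SVP in the gas phase, in free energy (low modes after Grimme, 1 M), above the separated molecules.

Now hold the structures still and change only the method used to price them. Keeping the structures of the saddle point and of the minima on both sides as B3LYP-D3(BJ)/def2-SVP gave them, the barrier in electronic energy above the separated molecules in the gas phase is 13.1 kcal/mol at B3LYP-D3(BJ)/def2-SVP, 20.2 kcal/mol at B3LYP/6-31G(d), 11.2 kcal/mol at B3LYP-D3(BJ)/6-31G(d), 16.2 kcal/mol at PBE0-D3(BJ)/def2-TZVP and 19.3 kcal/mol at ωB97M-V/def2-TZVP. The differences from the method that produced the geometries can be read one by one. Taking them in turn, set against B3LYP-D3(BJ)/def2-SVP, B3LYP/6-31G(d)//B3LYP-D3(BJ)/def2-SVP raises the barrier, counted from the separated molecules, by 7.1 kcal/mol; both barriers are in electronic energy in the gas phase. Next, set against B3LYP-D3(BJ)/def2-SVP, B3LYP-D3(BJ)/6-31G(d)//B3LYP-D3(BJ)/def2-SVP lowers the barrier, counted from the separated molecules, by 1.9 kcal/mol; both barriers are in electronic energy in the gas phase. Finally, set against B3LYP-D3(BJ)/def2-SVP, PBE0-D3(BJ)/def2-TZVP//B3LYP-D3(BJ)/def2-SVP raises the barrier, counted from the separated molecules, by 3.1 kcal/mol; both barriers are in electronic energy in the gas phase.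

Where does the step lead?

The path shows a -56.9 kcal/mol reaction energy at B3LYP-D3(BJ)/def2-SVP in the gas phase, in electronic energy, between the minima at the two ends of the path.

The step has a -60.7 kcal/mol reaction energy at ωB97M-V/def2-TZVP//B3LYP-D3(BJ)/def2-SVP in the gas phase, in electronic energy, between the minima at the two ends of the path.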